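`CCC[NH2+:1][BH3-:5].C1CC1[N:6]=[CH2:2]>>CCC[NH:1][BH2:5].C1CC1[NH:6][CH3:2]`

`C1CC1[NH2+:1][BH3-:5].C1CC1[N:6]=[CH2:2]>>C1CC1[NH:1][BH2:5].C1CC1[NH:6][CH3:2]`

Each of the two reactions drawn here, read from left to right, is a transfer of two hydrogens from an amine borane to an imine.

Both reactions share the imine `[CH2:2]=[N:6]C1CC1`: its methylene carbon C2 is doubly bonded to N6, and N6 carries a cyclopropyl group. They also share the reacting core of the amine borane, in which N1, with a formal positive charge, holds H1 and is bonded to B5, while B5, with a formal negative charge, holds H5 and two further hydrogens. In both, H1-N6 forms, H5-C2 forms, H1-N1 breaks, B5-H5 breaks, and C2-N6 drops to a single bond. The one group that is changed sits on N1: the propyl member `[BH3-:5][NH2+:1]CCC` has a propyl group there, and the cyclopropyl member `[BH3-:5][NH2+:1]C1CC1` has a cyclopropyl group. N1 loses its bond to H1, so the changed group stands directly on an atom that loses a bond. One product is common to both reactions, the secondary amine `[CH3:2][NH:6]C1CC1`, in which N6 bears the former H1 and C2 is a methyl carbon holding the former H5. The other product is neutral as drawn, with N1 still bonded to B5: `BNCCC` in the propyl member and `BNC1CC1` in the cyclopropyl member.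

A barrier means, for both members, the height above the separated molecules; two barriers that lie 1.0 kcal/mol or less apart count as too close to call; no structure is optimised anew for either level: the geometries are those of B3LYP-D3(BJ)/def2-SVP; the barriers are told in electronic energy, in the gas phase.

The propyl member's barrier stands at 6.4 kcal/mol and the cyclopropyl member's at 5.6 kcal/mol at B3LYP-D3(BJ)/def2-SVP; at 0.8 kcal/mol apart the two are too close to call.

At B3LYP-D3(BJ)/def2-TZVP, the propyl member has a barrier of 11.9 kcal/mol and the cyclopropyl member one of 10.1 kcal/mol; the gap is 1.8 kcal/mol, and the lower barrier is the cyclopropyl member's.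

Between B3LYP-D3(BJ)/def2-SVP and B3LYP-D3(BJ)/def2-TZVP the two barriers move by +5.5 kcal/mol (the propyl member) and +4.5 kcal/mol (the cyclopropyl member); the gap between the two, counted as the cyclopropyl member's barrier less the propyl member's, changes from -0.8 kcal/mol to -1.8 kcal/mol, by 1.0 kcal/mol.

Taking the counted pairs of the class together, 77 pairs of 79 reactions, the sizes of the moves have these medians: 4.7 kcal/mol for a barrier, 0.4 kcal/mol for a gap; for eight of ten gaps the move is 0.9 kcal/mol or less; among the 45 pairs with a called gap at B3LYP-D3(BJ)/def2-SVP the order is the same at B3LYP-D3(BJ)/def2-TZVP for 36, the other way round for none and too close to call for 9; the count holds this pair too.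

Should a further pair of this class come up, carry the gap over from B3LYP-D3(BJ)/def2-SVP to B3LYP-D3(BJ)/def2-TZVP unchanged and allow 0.9 kcal/mol, which covers eight cases of ten; against a gap's 0.4 kcal/mol, a barrier's own median move is 4.7 kcal/mol: twice as much or more; none of these numbers says how accurate either level is.

This pair's own move of the gap, 1.0 kcal/mol, lies beyond the 0.9 kcal/mol of eight in ten; and an order that cannot be called at B3LYP-D3(BJ)/def2-SVP is called at B3LYP-D3(BJ)/def2-TZVP: the lower barrier is the cyclopropyl member's.

How often such an estimate holds was counted on some computed cases of the class; for further cases it may hold less often.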